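How high is the barrier for turning this amide about its carbon-nitrogen bond? Here is the drawing: `c1c(c(Cn2c(-c3c(F)cccc3F)nc3[c:2]([cH:5]ccc23)[N:4]([C:6](C)=[O:1])[CH3:3])c(cc1)F)F`. N4 carries the acetyl carbon C6, the methyl carbon C3 and the aryl carbon C2. C2 sits in the benzene ring of a fused imidazole system, whose imidazole ring bears a difluorophenyl group and a difluorobenzyl group. No bond forms or breaks: this is a rotation about the carbon-nitrogen bond of an N-aryl amide. The moving part is C6-N4, with C6 also holding O1 and a methyl group. The origin of both energies and geometries is a neural network potential named OrbMol v2.

The forecaster treated C6-N4 as a partial double bond and tied the barrier mainly to losing the donation of the nitrogen lone pair into the carbonyl at the transition state. The forecaster began from a simple dialkyl amide in the gas phase and took a little off, as the aryl group on N4 competed weakly for that lone pair. The crowding around C2, with the fused imidazole ring and its pyridine-like nitrogen on the side opposite the C5 hydrogen, seemed to destabilise the planar amide and to ease at the transition state, which lowered the estimate a little further. In the form it leaves, the forecaster saw the customary arrangement of tertiary anilides, with the twisted aryl ring beside the acetyl methyl and O1 kept away from the ring's electron cloud. In the form it reaches, O1 faced the aryl ring and the nearby imidazole nitrogen lone pair, and the forecaster judged that this unscreened electrostatic repulsion placed the end above the start. At the saddle point, the forecaster pictured a pyramidalised nitrogen, lost conjugation and a C6-N4 bond approaching a single bond.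

Now the calculation. In the form it leaves C3 stands on the side of O1, and in the form it reaches C2 does. Energies are gas-phase electronic energy, measured from the starting form. The computation finds a barrier of 12.8 kcal/mol. The path was followed from a single starting conformer. For the barrier the forecast was 15.0 kcal/mol, 2.2 kcal/mol too high. The step ends 4.8 kcal/mol above its start. That leaves 8.0 kcal/mol for the reverse step. On end minus start the forecaster gave 2.5 kcal/mol, which is 2.3 kcal/mol too low. The potential approximates ωB97M-V in def2-TZVPD.

On to the geometry. C6-N4 runs from 1.37 Å through 1.46 Å at the saddle point to 1.38 Å. The guess of 1.45 Å for the axis at the saddle point ended up 0.01 Å too short. C6-O1 goes from 1.22 Å through 1.20 Å at the transition state to 1.21 Å. The torsion angle O1-C6-N4-C3 goes from about 5° in the form it leaves to 61° in the transition structure and to about 165° in the form it reaches. The dihedral angle O1-C6-N4-C2 moves from about 175° in the form it leaves to -80° at the transition state and to about 0° in the form it reaches. At the saddle point both groups on N4 lean toward O1, one on each face of the carbonyl plane. The sum of the three bond angles at N4 is 360° in the form it leaves, about 345° at the transition state and 359° in the form it reaches. The group joined through N4-C2 turns as well. At the saddle point the tilt about N4-C2, counted from flat, comes to about 25°; it is about 65° in the form it leaves and about 65° in the form it reaches. Only one of the two ways over the top was computed.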